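In `O=[N+]([O-])c1ccc([N:5]=[N+:8]=[N-:2])cc1.COC(=O)[C:1]#[N:3]>>COC(=O)[c:1]1[n:5](-c2ccc([N+](=O)[O-])cc2)[n:8][n:2][n:3]1` two bonds have to be made, N5-C1 and N2-N3. None is drawn as broken: the N8-N2 link of the azide and the C1-N3 link of the cyano group stay on as bonds between the same atoms. N5 is the azide nitrogen that carries the aryl ring with its nitro group, and N2 is the terminal nitrogen of the azide. C1 is the cyano carbon that carries the ester group, and N3 is the cyano nitrogen. The product as drawn holds a ring of five atoms, one carbon and four nitrogens.

As drawn, from left to right, this step is a 1,3-dipolar cycloaddition of an organic azide to a nitrile.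

Where do the structures of this step come from? The saddle point and the minima on both sides were optimised at B3LYP-D3(BJ)/def2-SVP. Every other level named below is a single point on those geometries.

How high is the barrier at the geometry's own level? Barriers are counted from the separated molecules; unless something else is named they are given in electronic energy, in the gas phase, at B3LYP-D3(BJ)/def2-SVP. The calculation arrives at a barrier in electronic energy above the separated molecules at B3LYP-D3(BJ)/def2-SVP in the gas phase that comes to 18.3 kcal/mol.

What do the single points give for the same saddle point? Taking the names one after another, the first single point gives a barrier in electronic energy above the separated molecules at B3LYP/6-31G(d)//B3LYP-D3(BJ)/def2-SVP in the gas phase that comes to 24.0 kcal/mol. The second yields a barrier in electronic energy above the separated molecules at PBE0-D3(BJ)/def2-SVP//B3LYP-D3(BJ)/def2-SVP in the gas phase that comes to 17.6 kcal/mol. Third in the row stands a barrier in electronic energy above the separated molecules at M06-2X/6-311+G(d,p)//B3LYP-D3(BJ)/def2-SVP in the gas phase that comes to 23.8 kcal/mol. The fourth brings a barrier in electronic energy above the separated molecules at ωB97X-D/6-311+G(d,p)//B3LYP-D3(BJ)/def2-SVP in the gas phase that comes to 23.2 kcal/mol. The row closes with a barrier in electronic energy above the separated molecules at ωB97M-V/def2-TZVP//B3LYP-D3(BJ)/def2-SVP in the gas phase that comes to 22.9 kcal/mol.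

What separates the two sides of the reaction, the azide and the nitrile on one side and the ring on the other? The geometry's own level returns a reaction energy in electronic energy between the separate, relaxed molecules of the two sides at B3LYP-D3(BJ)/def2-SVP in the gas phase that comes to -29.9 kcal/mol. The first single point comes with a reaction energy in electronic energy between the separate, relaxed molecules of the two sides at B3LYP/6-31G(d)//B3LYP-D3(BJ)/def2-SVP in the gas phase that comes to -25.4 kcal/mol. From the second there is a reaction energy in electronic energy between the separate, relaxed molecules of the two sides at PBE0-D3(BJ)/def2-SVP//B3LYP-D3(BJ)/def2-SVP in the gas phase that comes to -38.9 kcal/mol. The third supplies a reaction energy in electronic energy between the separate, relaxed molecules of the two sides at M06-2X/6-311+G(d,p)//B3LYP-D3(BJ)/def2-SVP in the gas phase that comes to -30.2 kcal/mol. The fourth has a reaction energy in electronic energy between the separate, relaxed molecules of the two sides at ωB97X-D/6-311+G(d,p)//B3LYP-D3(BJ)/def2-SVP in the gas phase that comes to -31.5 kcal/mol. The fifth ends the row with a reaction energy in electronic energy between the separate, relaxed molecules of the two sides at ωB97M-V/def2-TZVP//B3LYP-D3(BJ)/def2-SVP in the gas phase that comes to -32.0 kcal/mol.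

How far does each single-point barrier stand from the one at the geometry's own level? Keeping the same order, going from B3LYP-D3(BJ)/def2-SVP to B3LYP/6-31G(d)//B3LYP-D3(BJ)/def2-SVP, in electronic energy in the gas phase, raises the barrier, counted from the separated molecules, by 5.7 kcal/mol. For the second single point, going from B3LYP-D3(BJ)/def2-SVP to PBE0-D3(BJ)/def2-SVP//B3LYP-D3(BJ)/def2-SVP, in electronic energy in the gas phase, moves the barrier, counted from the separated molecules, by 0.7 kcal/mol, which counts as about the same. For the third, going from B3LYP-D3(BJ)/def2-SVP to M06-2X/6-311+G(d,p)//B3LYP-D3(BJ)/def2-SVP, in electronic energy in the gas phase, raises the barrier, counted from the separated molecules, by 5.5 kcal/mol. For the fourth, going from B3LYP-D3(BJ)/def2-SVP to ωB97X-D/6-311+G(d,p)//B3LYP-D3(BJ)/def2-SVP, in electronic energy in the gas phase, raises the barrier, counted from the separated molecules, by 4.9 kcal/mol. And for the fifth, going from B3LYP-D3(BJ)/def2-SVP to ωB97M-V/def2-TZVP//B3LYP-D3(BJ)/def2-SVP, in electronic energy in the gas phase, raises the barrier, counted from the separated molecules, by 4.6 kcal/mol.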